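In the carbodiimide `[C:2](=Nc1ccco1)=[N:8]c1ccco1`, the central carbon C2 stands between two nitrogens, doubly bonded to each, and bears no other group. Each of these nitrogens carries a furan ring, joined through the ring carbon next to the ring oxygen, so the two sides of the molecule are drawn alike. N8 is the nitrogen that takes part in the bond changes; the other one stands without a label. The partner `[O:4]=[CH:9][OH:6]` is formic acid, whose carbon C9 bears one hydrogen, the doubly bonded oxygen O4 and the hydroxyl oxygen O6, with H6 on O6. No carbon group sits on C9. With labels on the reacting atoms, the reaction is `c1coc(N=[C:2]=[N:8]c2ccco2)c1.[O:4]=[CH:9][OH:6]>>c1coc(/N=[C:2](/[NH:8]c2ccco2)[O:4][CH:9]=[O:6])c1`. The step drawn here, read from left to right, is an addition of a carboxylic acid to a carbodiimide over a ring of six, giving the O-acylisourea. On the acid side, O6-H6 breaks, and H6 forms the new bond N8-H6 on the nitrogen. The oxygen that bonds to the carbodiimide carbon is O4, the doubly bonded one of the acid and not the hydroxyl oxygen: C2-O4 forms. The bonds between these atoms change as well: O4-C9 drops to a single bond, C9-O6 rises to a double bond, and N8-C2 drops to a single bond. New in the product `[O:6]=[CH:9][O:4]/[C:2](=N\c1ccco1)[NH:8]c1ccco1` is the link through O4 between C2 and C9, with C9 now a formyl carbon and O6 its doubly bonded oxygen. C2 now bears O4 and N8 by single bonds and the unlabelled nitrogen by a double bond; N8 bears the former H6 beside C2 and its furan ring. Measured from the separated molecules, the two barriers share one level, B3LYP-D3(BJ)/def2-SVP, which also gave geometries and harmonic frequencies; each gas counts as ideal, 1 atm, 298.15 K; in this class two molecules meet at the saddle point. The Gibbs free energy of activation is the electronic barrier plus the changes in zero-point energy and thermal enthalpy, plus the entropy term, which is minus the temperature times the change in entropy. A correction of +10.2 kcal/mol leads from this step's barrier of 6.1 kcal/mol in electronic energy to 16.3 kcal/mol in free energy. The entropy term alone comes to +12.1 kcal/mol: at the saddle point two molecules move as one unit, and free motion has turned into vibration. A median correction of +10.4 kcal/mol comes from 53 counted steps of the class; the range +9.5 kcal/mol to +11.4 kcal/mol covers four of five; the step told here lies inside that range. The rule to carry over: electronic barrier plus 10.4 kcal/mol gives the barrier in free energy, within 1.0 kcal/mol for at least four in five counted steps. Checked on this step itself: 16.5 kcal/mol from the rule, 16.3 kcal/mol from the calculation, a distance of 0.2 kcal/mol, inside the margin. This step's electronic barrier is better taken from ωB97M-V/def2-TZVP, which on the same geometries gives 12.5 kcal/mol.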